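Which bonds have to be made and which broken among the labelled atoms of `N#C/[CH:1]=[CH:7]\[CH:5]=[CH2:4].C/[CH:8]=[CH:6]/[N+](=O)[O-]>>C[C@H:8]1[C@H:1](C#N)[CH:7]=[CH:5][CH2:4][C@@H:6]1[N+](=O)[O-]`? As drawn, from left to right, this step is a Diels-Alder reaction. Two bonds form: C4-C6 and C1-C8. Is any bond lost outright? You can read that off the drawing: no two atoms bonded on the left stand apart on the right. C1-C7 drops to a single bond, C4-C5 drops to a single bond, C6-C8 drops to a single bond, and C5-C7 rises to a double bond. What are the molecules? On the left you have `[CH2:4]=[CH:5]/[CH:7]=[CH:1]\C#N`, an open chain of four carbons running C1, C7, C5, C4, with a cyano group on C1 and a methylene end at C4. Its partner is `C/[CH:8]=[CH:6]/[N+](=O)[O-]`, with a methyl group on C8 and a nitro group on C6; in that group the nitrogen carries a formal plus charge and one oxygen a formal minus charge. On the right stands one molecule, `C[C@H:8]1[C@H:1](C#N)[CH:7]=[CH:5][CH2:4][C@@H:6]1[N+](=O)[O-]`, a carbocycle of six ring atoms. What does the drawing fix in space? Across C1-C7 the cyano group and C5 are cis, and across C6-C8 the methyl and nitro groups are trans. In the product, C1, C6 and C8 are stereocentres, each drawn with a defined configuration. For both reaction energies the reactant side's energy is taken off the product side's: a difference between the separate, relaxed molecules of the two sides; a single level serves throughout, B3LYP-D3(BJ)/def2-SVP in the gas phase, for geometries and harmonic frequencies too; in this class two molecules become one; 298.15 K, every species an ideal gas at 1 atm. This step's reaction energy: -41.1 kcal/mol in electronic energy, -21.8 kcal/mol in free energy; the correction is +19.3 kcal/mol. By itself the entropy term is +15.3 kcal/mol: of two molecules' translation and rotation only one molecule's is left in the product; the rest of the correction, +4.0 kcal/mol, is zero-point energy and thermal enthalpy. Class aside, over 22,021 computed steps in which two molecules become one, none larger than 28 non-hydrogen atoms, the correction has a median of +18.1 kcal/mol, and four in five lie between +16.1 kcal/mol and +19.7 kcal/mol; a step of an unknown class can go by this: add 18.1 kcal/mol to its electronic reaction energy, give or take 2.0 kcal/mol. That count is mostly of cycloadditions, though, and a whole class of any kind can lie outside its margin, often at about 15 kcal/mol. Within the class, over 4,078 counted steps, the correction has its median at +18.9 kcal/mol; +17.3 kcal/mol to +19.7 kcal/mol holds four of five; the step told here stands inside that range. With the class known, add 18.9 kcal/mol to a further step's electronic reaction energy to get the one in free energy, with a margin of 1.6 kcal/mol, that range's farthest reach from its median; both margins are on the correction between the two kinds of energy, neither on the level's own error. For this step the coarser estimate is -23.0 kcal/mol, the computed value -21.8 kcal/mol: 1.2 kcal/mol away, inside the coarser rule's margin of 2.0 kcal/mol. By the class's median, -41.1 kcal/mol plus 18.9 kcal/mol, the estimate for this step is -22.2 kcal/mol: a gap of 0.4 kcal/mol to the computed -21.8 kcal/mol, inside the class's margin of 1.6 kcal/mol; the nearer estimate is the class's.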